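`c1ccc([C:7]#[N+:2][CH2-:1])cc1.c1coc([C:4]#[CH:3])n1`

A phenyl ring sits on C7 of the molecule `c1ccc([C:7]#[N+:2][CH2-:1])cc1`, and an oxazole ring, attached through the carbon between its oxygen and its nitrogen, sits on C4 of the molecule `c1coc([C:4]#[CH:3])n1`. The step as drawn is `c1ccc([C:7]#[N+:2][CH2-:1])cc1.c1coc([C:4]#[CH:3])n1>>c1ccc([C:7]2=[N:2][CH2:1][C:4](c3ncco3)=[CH:3]2)cc1`. The step drawn here, read from left to right, is a 1,3-dipolar cycloaddition of a nitrile ylide to an alkyne.

In the ylide, C7 is joined by a triple bond to N2, which bears a formal positive charge, and N2 is joined by a single bond to C1, a methylene end with a formal negative charge. The alkyne is terminal: C3 carries one hydrogen and is joined to C4 by the triple bond, and C4 carries no hydrogen. The product side holds one molecule, `c1ccc([C:7]2=[N:2][CH2:1][C:4](c3ncco3)=[CH:3]2)cc1`, with no formal charge on any atom. Two bonds form, each linking a carbon of the ylide to a carbon of the alkyne: C7-C3 joins the phenyl-bearing carbon to the hydrogen-bearing end of the alkyne, and C1-C4 joins the methylene end to the oxazole-bearing carbon. The ylide supplies three ring atoms, C1, N2 and C7, and the alkyne supplies two, C3 and C4. In the resulting five-membered ring, C3 lies between C7 and C4, C1 lies between C4 and N2, and N2 is joined to C7 by a double bond where the ylide has a triple bond. No bond is gone outright on the product side. C3-C4 drops to a double bond.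

Reaction energies are differences between the separate, relaxed molecules of the two sides; electronic energies in the gas phase are used throughout; the two levels differ in how the energy is computed, not in the structures: the geometries are those of B3LYP-D3(BJ)/def2-SVP. For this step the calculation gives a reaction energy of -100.1 kcal/mol at B3LYP-D3(BJ)/def2-SVP and of -94.3 kcal/mol at B3LYP-D3(BJ)/def2-TZVP: a shift of +5.8 kcal/mol. For this class (296 counted steps), the shift has its median at +5.6 kcal/mol; +5.1 kcal/mol to +6.4 kcal/mol holds eight of ten; this step is among those counted and lies inside that span. As to a further step of the class, add 5.6 kcal/mol to the value at B3LYP-D3(BJ)/def2-SVP, and the result estimates that step's reaction energy at B3LYP-D3(BJ)/def2-TZVP, allowing 0.8 kcal/mol, that span's farthest reach from its median; the margin is on the shift between the two levels alone, not on how accurate either level is. This step by the rule: -100.1 kcal/mol plus 5.6 kcal/mol comes to -94.5 kcal/mol; the calculation at B3LYP-D3(BJ)/def2-TZVP has -94.3 kcal/mol, a gap of 0.2 kcal/mol, inside the margin. This step's reaction energy is better taken from ωB97M-V/def2-TZVP, which on the same geometries gives -102.7 kcal/mol.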